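`CC(=O)[N-:4]/[N+:3](C)=[N:9]/C.FC[C:7]#[CH:2]>>CC(=O)[N:4]1[N:3](C)[N:9](C)[CH:2]=[C:7]1CF`

`C/[N:9]=[N+:3](\C)[N-:4]C.FC[C:7]#[CH:2]>>C[N:9]1[N:3](C)[N:4](C)[C:7](CF)=[CH:2]1`

One class holds both reactions shown: taken from left to right as drawn, either one is a 1,3-dipolar cycloaddition of an azimine to an alkyne.

The two azimines differ at one position: N4 carries an acetyl group in the acetyl member and a methyl group in the methyl member. On the left-hand side of each reaction stand two molecules, the azimine and the alkyne. The azimine has an open chain of three nitrogens, N4, N3 and N9, with a negative formal charge on N4, a positive formal charge on N3 and a double bond N9-N3. The alkyne has the triple bond C2-C7, with a hydrogen on C2 and a fluoromethyl group on C7. On the right-hand side stands one molecule, with a five-membered ring of N4, N3, N9, C2 and C7. It has two bonds that the left-hand side lacks: N9-C2 and N4-C7 are new. N9-N3 drops to a single bond, C2-C7 is a double bond on this side, and the formal charges are gone. The changed group sits directly on N4, an atom whose bonds change: at the charged end of the chain on the left-hand side, and on a ring atom bonded to N3 and C7 on the right-hand side.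

The four numbers rest on the structures optimised at B3LYP-D3(BJ)/def2-SVP; one definition serves both members: right-hand side less left-hand side, taken between the separate, relaxed molecules of the two sides; neither the kind of energy nor the medium changes: each number is an electronic reaction energy in the gas phase; lower means further towards the negative; at 1.0 kcal/mol or less apart, two reaction energies are too close to call.

At B3LYP-D3(BJ)/def2-SVP the acetyl member shows a reaction energy of -69.9 kcal/mol, the methyl member one of -57.4 kcal/mol; the two differ by 12.5 kcal/mol, with the acetyl member the lower.

At ωB97M-V/def2-TZVP the reaction energy of the acetyl member is -67.3 kcal/mol and that of the methyl member -56.3 kcal/mol; the two differ by 11.0 kcal/mol, with the acetyl member the lower.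

On paper, the methyl member's reaction forwards and the acetyl member's backwards add up to an exchange, whose energy is the methyl member's reaction energy less the acetyl member's.

As the level changes, the acetyl member's reaction energy shifts by +2.6 kcal/mol, the methyl member's by +1.1 kcal/mol; the difference reads +12.5 kcal/mol at B3LYP-D3(BJ)/def2-SVP and +11.0 kcal/mol at ωB97M-V/def2-TZVP and so changes by 1.5 kcal/mol.

For 570 pairs from 377 reactions of the class, a pair's difference changes by a median of 1.1 kcal/mol, against 1.6 kcal/mol for a reaction energy alone, both as sizes; in eight pairs out of ten the change is 2.0 kcal/mol or less; for the 447 pairs that can be ranked at B3LYP-D3(BJ)/def2-SVP, the ranking at ωB97M-V/def2-TZVP is the same in 417, reversed in 1 and too close to call in 29; that count includes this pair.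

In the case of one more pair from this class, the difference at ωB97M-V/def2-TZVP can be put equal to the one at B3LYP-D3(BJ)/def2-SVP, a rule that is off by 2.0 kcal/mol or less eight times out of ten; the lower member stays the lower in 417 of 447 pairs that can be ranked; single reaction energies are shifted more, but less than twice as much: 1.6 kcal/mol against 1.1 kcal/mol in the median; agreement between the two settings is counted; the accuracy of either level is a separate matter.

This pair: a change of 1.5 kcal/mol in the difference, within the 2.0 kcal/mol that covers eight pairs in ten; the ranking is the same both times: the acetyl member lies lower at B3LYP-D3(BJ)/def2-SVP and at ωB97M-V/def2-TZVP.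

How often such an estimate holds was counted on some computed cases of the class; for further cases it may hold less often.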